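Student: Given `[N-:9]=[N+:3]=[O:8].Fc1cc(F)cc(C[C:2]#[CH:6])c1>>Fc1cc(F)cc(C[c:2]2[o:8][n:3][n:9][cH:6]2)c1`, which bonds have to be made and broken, and what does the calculation say about this step?

Tutor: O8-C2 and N9-C6 are the two bonds that have to be made.

As drawn, from left to right, this step is a 1,3-dipolar cycloaddition of nitrous oxide to an alkyne.

O8-C2 links the terminal oxygen to the alkyne carbon that carries the side chain, and N9-C6 links the terminal nitrogen to the alkyne carbon that carries hydrogen. As drawn, no bond has to be broken outright. The molecule on the left is nitrous oxide, `[N-:9]=[N+:3]=[O:8]`, a chain of three atoms, N9, N3 and O8, joined by two double bonds. Its formal charges stand on the nitrogens: minus on N9 at the end of the chain, plus on N3 in the middle. Its partner is a terminal alkyne, `[CH:6]#[C:2]Cc1cc(F)cc(F)c1`, whose triple bond joins C2 and C6. C6 bears one hydrogen. C2 bears a methylene group, and that methylene links it to a phenyl ring with two fluorines, each meta to the methylene. The right side is a single molecule, `Fc1cc(F)cc(C[c:2]2[cH:6][n:9][n:3][o:8]2)c1`, an oxadiazole with a ring of five atoms, running O8, N3, N9, C6, C2. It carries no formal charge. O8-N3 drops to a single bond. C2-C6, a triple bond in the alkyne, drops to a double bond in the new ring.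

Both reaction energies are differences between the separate, relaxed molecules of the two sides, product side less reactant side; the geometries, the harmonic frequencies and the energies all come from one level, B3LYP-D3(BJ)/def2-SVP in the gas phase; throughout this class two molecules become one; each species counts as an ideal gas at 1 atm, 298.15 K. The correction of this step is +14.7 kcal/mol: its reaction energy is -45.6 kcal/mol in electronic energy and -30.9 kcal/mol in free energy. Two molecules end as one, so free motion has turned into vibration: the entropy term alone comes to +12.2 kcal/mol; zero-point energy and thermal enthalpy make up the other +2.5 kcal/mol of the correction. Taking every class together, over 22,021 computed steps in which two molecules become one, none larger than 28 non-hydrogen atoms, the median correction is +18.1 kcal/mol, four in five from +16.1 kcal/mol to +19.7 kcal/mol; a step of an unknown class can go by this: add 18.1 kcal/mol to its electronic reaction energy, give or take 2.0 kcal/mol. That count is mostly of cycloadditions, though, and a whole class of any kind can lie outside its margin, often at about 15 kcal/mol. In this one class 56 steps are counted: median correction +15.6 kcal/mol, four fifths of them between +14.5 kcal/mol and +16.6 kcal/mol; the step told here stands inside that range. The class's rule gives a further step's reaction energy in free energy as its electronic reaction energy plus 15.6 kcal/mol, give or take 1.1 kcal/mol, that range's farthest reach from its median; the two margins come from how far the corrections scatter; the error of the level itself is in neither. The coarser rule, worked on this step, gives -27.5 kcal/mol where the calculation has -30.9 kcal/mol: 3.4 kcal/mol apart, outside the coarser rule's margin of 2.0 kcal/mol. Worked with the class's median, -45.6 kcal/mol plus 15.6 kcal/mol comes to -30.0 kcal/mol, 0.9 kcal/mol from the computed -30.9 kcal/mol, inside the class's margin of 1.1 kcal/mol; the nearer estimate is the class's.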